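Student: if a paper quotes a barrier for this ring contraction, how far does that number depend on the level at which it was obtained?

Tutor: Let us begin with the molecule itself, `C=[C:5]1O[C:3](C)=[C:7](O)[C:9]1=[O:2]`. It is a five-membered ring made of one oxygen and four carbons. C5 carries a methylene group outside the ring and is joined to the ring oxygen. C3, on the other side of that oxygen, carries a methyl group and is drawn with a double bond to C7. C7 bears a hydroxyl group. C9 is the carbonyl carbon, with O2 on it, and it links C7 to C5.

Now the product, `C=[C:5]1O[C:3]1(C)[C:7](O)=[C:9]=[O:2]`. Here C5, the oxygen and C3 make a three-membered ring, still with the methylene group on C5 and the methyl group on C3. The rest hangs from C3 as a chain: C7 with its hydroxyl group, then C9, then O2.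

Reading one drawing against the other, one bond forms and one bond breaks. C3-C5 forms, which closes the small ring. C9-C5 breaks, which frees the carbonyl carbon from the ring. C7-C3 drops to a single bond, and C7-C9 rises to a double bond. At the saddle point, four of the five labelled atoms form a ring, and outside it lies C9-O2, which is drawn as a double bond on both sides and changes only in its computed order.

The saddle point and the minima on either side of it were optimised at B3LYP-D3(BJ)/def2-SVP in the gas phase; every other level is a single point on those structures. Two questions are open. How high is the barrier at each level? By how much does each of the other levels differ from the geometry's own?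

One convention is needed before any energy: what follows is electronic energy at B3LYP-D3(BJ)/def2-SVP in the gas phase wherever nothing else is named, with each barrier counted from the minimum at the reactant end of the path.

For the barriers, with the saddle point and the minima on both sides kept as optimised at B3LYP-D3(BJ)/def2-SVP, the barrier in electronic energy above the minimum at the reactant end of the path in the gas phase comes to 87.8 kcal/mol at B3LYP-D3(BJ)/def2-SVP, 87.5 kcal/mol at B3LYP/def2-SVP, 86.1 kcal/mol at M06-2X/def2-TZVP and 86.7 kcal/mol at ωB97M-V/def2-TZVP.

The reaction energies come next, in the same order of levels. The geometry's own level gives a reaction energy of 56.6 kcal/mol in electronic energy between the minima at the two ends of the path at B3LYP-D3(BJ)/def2-SVP in the gas phase. With the dispersion term left out, the result is a reaction energy of 56.5 kcal/mol in electronic energy between the minima at the two ends of the path at B3LYP/def2-SVP//B3LYP-D3(BJ)/def2-SVP in the gas phase. Then comes a reaction energy of 52.1 kcal/mol in electronic energy between the minima at the two ends of the path at M06-2X/def2-TZVP//B3LYP-D3(BJ)/def2-SVP in the gas phase. The fourth entry is a reaction energy of 52.3 kcal/mol in electronic energy between the minima at the two ends of the path at ωB97M-V/def2-TZVP//B3LYP-D3(BJ)/def2-SVP in the gas phase.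

That leaves your question proper, the shifts of the barrier against the geometry's own level. To start, in electronic energy in the gas phase, the change from B3LYP-D3(BJ)/def2-SVP to B3LYP/def2-SVP//B3LYP-D3(BJ)/def2-SVP moves the barrier, counted from the minimum at the reactant end of the path, by 0.3 kcal/mol, which counts as about the same. Next, in electronic energy in the gas phase, the change from B3LYP-D3(BJ)/def2-SVP to M06-2X/def2-TZVP//B3LYP-D3(BJ)/def2-SVP lowers the barrier, counted from the minimum at the reactant end of the path, by 1.7 kcal/mol.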